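Note to self on this pair: a ring that gives up carbon monoxide. Start with what the drawing shows, taking the acetoxymethyl member as the template: `COC(=O)[C:1]1=[C:5](COC(C)=O)[N:2](C)[C:9](=[O:4])[C:7]1=[O:10]>>COC(=O)[C:1](/[C:5](COC(C)=O)=[N:2]/C)=[C:7]=[O:10].[C-:9]#[O+:4]`. The ring has five atoms and holds two carbonyl groups side by side. C1 carries the ester group, N2 carries a methyl group, and C5 carries the group that varies. The partner has the same skeleton with an aryl ring on C5: `COC(=O)[C:1]1=[C:5](c2ccccc2F)[N:2](C)[C:9](=[O:4])[C:7]1=[O:10]`. The one change is acetoxymethyl against 2-fluorophenyl, and it stands directly on C5.

C5 is no bystander. Reading reactant against product, N2-C9 and C9-C7 break, and C9 departs with O4 as carbon monoxide. N2-C5 rises to a double bond, C1-C5 drops to a single bond, C7-C1 rises to a double bond, and C9-O4 rises to a triple bond. That leaves a ketene at C7 and an imine at C5. The varied group sits on an atom whose double bond moves from C1 to N2.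

The forecaster reasoned from the structures that electronics at C5 would decide. An aryl ring on C5 should delocalise the imine as it develops. The ortho fluorine should twist the ring and blunt that help, but it should not remove it. The saturated linker of the acetoxymethyl group would offer no conjugation with C5, and its ester oxygen should withdraw inductively through the methylene. The forecaster expected the 2-fluorophenyl member to have the lower barrier, and it guessed a definite gap between the two.

What follows is electronic energy at ωB97M-V/def2-TZVP on geometries from B3LYP-D3(BJ)/def2-SVP in the gas phase wherever nothing else is named, with each barrier counted from the reactant at its lowest located minimum. The blind forecast that the 2-fluorophenyl member would have the lower barrier does not hold: the barrier in electronic energy above the reactant at its lowest located minimum at ωB97M-V/def2-TZVP//B3LYP-D3(BJ)/def2-SVP in the gas phase for the 2-fluorophenyl member, 42.7 kcal/mol, is higher than that for the acetoxymethyl member, 41.4 kcal/mol. As for the margin, the blind forecast of 2.0 kcal/mol for the gap by which the 2-fluorophenyl member would lie below the other, both barriers taken in electronic energy above the reactant at its lowest located minimum at ωB97M-V/def2-TZVP//B3LYP-D3(BJ)/def2-SVP in the gas phase, came out 3.3 kcal/mol too large. Now the effect of the swap on C5: the barrier in electronic energy above the reactant at its lowest located minimum at ωB97M-V/def2-TZVP//B3LYP-D3(BJ)/def2-SVP in the gas phase of the acetoxymethyl member lies 1.3 kcal/mol below that of the 2-fluorophenyl member.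

Next, the two breaking bonds, one at a time. N2 is bonded to C5. The first bond to ask about is therefore the one from N2 to C9. C7 is bonded to C1, the other neighbour of C5, and C9-C7 comes up then. The bond orders are of Wiberg's kind, in the IAO basis, at B3LYP-D3(BJ)/def2-SVP. For this pair of bonds, the two members are about the same in the N2-C9 distance, the C9-C7 distance, the share of its change in bond order that N2-C9 has made and the share of its change in bond order that C9-C7 has made, all at the transition state.

What remains is where each member stands on the path and where the step ends. Along the path, the transition state is late in both members. At the far end of the step, with the ketene and carbon monoxide apart, the reaction energy in electronic energy between the separate, relaxed molecules of the two sides at ωB97M-V/def2-TZVP//B3LYP-D3(BJ)/def2-SVP in the gas phase for the 2-fluorophenyl member, 28.4 kcal/mol, and that for the acetoxymethyl member, 28.8 kcal/mol, are about the same. Last item, the barrier pair: the barrier in electronic energy above the reactant at its lowest located minimum at B3LYP-D3(BJ)/def2-SVP in the gas phase for the 2-fluorophenyl member, 45.4 kcal/mol, and that for the acetoxymethyl member, 45.2 kcal/mol, are about the same.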